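`CC/[CH:4]=[N+:5](/C)[CH2-:3].c1cncc([C:2]#[CH:7])c1>>CC[C@@H:4]1[N:5](C)[CH2:3][C:2](c2cccnc2)=[CH:7]1`

`CC/[CH:4]=[N+:5](/C)[CH2-:3].OC[C:2]#[CH:7]>>CC[C@@H:4]1[N:5](C)[CH2:3][C:2](CO)=[CH:7]1`

The pair shown is made of two reactions of a single class: from left to right as drawn, a 1,3-dipolar cycloaddition of an azomethine ylide to an alkyne each time.

Same in both reactions: the left-hand side holds the azomethine ylide, with an ethyl group on C4, a double bond C4-N5, a methyl group on N5 and a methylene end at C3; formally N5 carries the plus and C3 the minus. Its partner is a terminal alkyne, C2 triple-bonded to C7, with a hydrogen on C7. In the 3-pyridyl member that alkyne is `[CH:7]#[C:2]c1cccnc1`, in the hydroxymethyl member `[CH:7]#[C:2]CO`. The right-hand side is one neutral molecule each time, a five-membered ring of N5, C3, C2, C7 and C4, with C4 a stereocentre. For both members, two bonds form: C4-C7 and C3-C2. C4-N5 drops to a single bond, C7-C2 drops to a double bond, and the formal charges on N5 and C3 are gone. No bond breaks outright. The one group that changes is the substituent on C2: a 3-pyridyl group in the 3-pyridyl member, a hydroxymethyl group in the hydroxymethyl member. On the left-hand side it sits on alkyne carbon C2; on the right-hand side it sits on ring carbon C2, which carries the new C3-C2 bond and the double bond to C7.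

The level B3LYP-D3(BJ)/def2-SVP and electronic energy are common to the four reaction energies; structures are not part of the comparison: reactants and products are the gas-phase ones in both media; one definition serves both members: right-hand side less left-hand side, taken between the separate, relaxed molecules of the two sides; which member has the lower, that is the more negative, reaction energy is said only for differences above 1.0 kcal/mol.

In the gas phase, -85.8 kcal/mol is computed as the reaction energy of the 3-pyridyl member, -87.3 kcal/mol as that of the hydroxymethyl member: the hydroxymethyl member is lower in reaction energy by 1.5 kcal/mol.

Taken in a conductor-like polarizable continuum model of acetonitrile, the reaction energy is -83.2 kcal/mol in the 3-pyridyl member's case and -83.5 kcal/mol in the hydroxymethyl member's, 0.3 kcal/mol from each other: no lower member is named.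

The hydroxymethyl member's reaction energy less the 3-pyridyl member's equals the energy of an exchange on paper, in which the hydroxymethyl member's reaction runs forwards and the 3-pyridyl member's backwards.

The shifts from the gas phase to the conductor-like model of acetonitrile are +2.6 kcal/mol (the 3-pyridyl member) and +3.8 kcal/mol (the hydroxymethyl member); that takes the difference from -1.5 kcal/mol to -0.3 kcal/mol: a change of 1.2 kcal/mol.

The count for this class covers 545 pairs built from 374 reactions: one reaction energy shifts by 4.2 kcal/mol and a pair's difference by 0.8 kcal/mol (median sizes); in eight pairs out of ten the difference changes by 1.5 kcal/mol at most; 468 pairs can be ranked in the gas phase, and in the conductor-like model of acetonitrile the ranking is unchanged in 444, reversed in none and lost, as too close, in 24; this pair is part of that count.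

In the case of one more pair from this class, carry the difference in the gas phase over unchanged; eight times out of ten the difference in the conductor-like model of acetonitrile lies within 1.5 kcal/mol of that; the lower member stays the lower in 444 of 468 pairs that can be ranked; the 0.8 kcal/mol of a difference compares with 4.2 kcal/mol for a reaction energy on its own: at least double; the accuracy of the continuum model is not what these counts test.

The rule, applied to this pair, misses by 1.2 kcal/mol, within the 1.5 kcal/mol allowed; in the gas phase the lower reaction energy belongs to the hydroxymethyl member; in the conductor-like model of acetonitrile the call is too close.

How often such an estimate holds was counted on some computed cases of the class; for further cases it may hold less often.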